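Which groups sit on the reacting atoms of `O=[C:2]=[CH:3]Cl.CCOC[CH:1]=[O:5]>>CCOC[C@@H:1]1[C@H:3](Cl)[C:2](=O)[O:5]1`? In the ketene `O=[C:2]=[CH:3]Cl`, C3 carries a chlorine atom and a hydrogen, and C2 stands between C3 and a carbonyl oxygen, doubly bonded to both. In the aldehyde `CCOC[CH:1]=[O:5]`, C1 carries a hydrogen and a methylene group, and that methylene bears an ethoxy group. O5 is the aldehyde's carbonyl oxygen, bonded to C1 alone.

The step drawn here, read from left to right, is a [2+2] cycloaddition of a ketene with a carbonyl compound to a beta-lactone.

What stands on the right? It is one molecule, the beta-lactone `CCOC[C@@H:1]1[C@H:3](Cl)[C:2](=O)[O:5]1`, whose ring has four atoms: C1, C3, C2 and O5. C2 is the carbonyl carbon of this cyclic ester, and O5 is its ring oxygen.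

Which bonds are new? C3-C1 forms, joining the chlorine-bearing carbon of the ketene to the former aldehyde carbon. C2-O5 forms, joining the central carbon of the ketene to the former aldehyde oxygen.

Which bonds are gone? Two double bonds are: C3-C2 drops to a single bond, and C1-O5 drops to a single bond.

What does the drawing add at the reacting atoms? C1 and C3 are both stereocentres in the product, each drawn with a defined configuration.

All energies are electronic energies in the gas phase; each reaction energy is taken between the separate, relaxed molecules of the two sides; only the level of the energy changes: the geometries are those of B3LYP-D3(BJ)/def2-SVP.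

For this step the calculation gives a reaction energy of -38.7 kcal/mol at B3LYP-D3(BJ)/def2-SVP and of -31.6 kcal/mol at B3LYP-D3(BJ)/def2-TZVP, a shift of +7.1 kcal/mol.

Over 383 counted steps of this class, shifts run from +5.4 kcal/mol to +7.4 kcal/mol in eight cases of ten, with a median of +6.3 kcal/mol; among those counted, this step lies inside that span.

For a further step of this class, its reaction energy at B3LYP-D3(BJ)/def2-SVP plus 6.3 kcal/mol stands for the one at B3LYP-D3(BJ)/def2-TZVP, usually to within 1.1 kcal/mol (how far the span above reaches from its median); that margin is on the change of level alone.

Applied to this step, the rule turns -38.7 kcal/mol into -32.4 kcal/mol (plus 6.3 kcal/mol), against -31.6 kcal/mol at B3LYP-D3(BJ)/def2-TZVP; 0.8 kcal/mol apart, inside the margin.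

How often such an estimate holds was counted on some computed cases of the class; for further cases it may hold less often.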